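`N#CC[N:4]=[N+:8]=[N-:6].O=[N+]([O-])[CH:9]=[CH2:3]`

The structures show a cyanomethyl group on the azide nitrogen N4 and a nitro group on the alkene carbon C9 in the step `N#CC[N:4]=[N+:8]=[N-:6].O=[N+]([O-])[CH:9]=[CH2:3]>>N#CC[N:4]1[N:8]=[N:6][C@H:9]([N+](=O)[O-])[CH2:3]1`. As drawn, from left to right, this step is a 1,3-dipolar cycloaddition of an azide to an alkene. The left side holds two molecules. The azide `N#CC[N:4]=[N+:8]=[N-:6]` is an open chain of three nitrogen atoms, N4, N8 and N6, with a positive formal charge on N8 and a negative one on N6. Its partner, nitroethene `[CH2:3]=[CH:9][N+](=O)[O-]`, has the carbon-carbon double bond C3-C9, and C3 is an unsubstituted methylene end. The right side holds one molecule, `N#CC[N:4]1[CH2:3][C@@H:9]([N+](=O)[O-])[N:6]=[N:8]1`, a five-membered ring of three nitrogen atoms and two carbon atoms. Two bonds are new there: N4-C3 joins the substituted end of the azide to the methylene end, and N6-C9 joins the terminal azide nitrogen to the carbon that bears the nitro group. No link between two atoms is gone on the right. N4-N8 drops to a single bond, and C3-C9 drops to a single bond. The formal charges of N8 and N6 are gone as well: both atoms are neutral as drawn in the ring. C9 is a stereocentre in the product, and the drawing gives one configuration of it. Throughout this class two molecules become one; the two reaction energies told here are taken between the separate, relaxed molecules of the two sides, as the product side's energy less the reactant side's; energies, geometries and harmonic frequencies alike come from B3LYP-D3(BJ)/def2-SVP, gas phase. This step's reaction energy: -28.5 kcal/mol in electronic energy, -24.3 kcal/mol with zero-point energy; the correction is +4.2 kcal/mol. Zero-point energy is what vibrations hold even at absolute zero; where two molecules join, part of their translation and rotation turns into new vibrations, which add to the product side's zero-point energy. Leaving the class aside and counting all 22,029 computed steps in which two molecules become one, none larger than 28 non-hydrogen atoms, the corrections have their median at +4.5 kcal/mol; +3.4 kcal/mol to +5.6 kcal/mol holds four in five; for a step whose class is not counted, that gives: electronic reaction energy plus 4.5 kcal/mol, margin 1.1 kcal/mol. That count is mostly of cycloadditions, though, and a whole class of any kind can lie outside its margin. Among 636 counted steps of this class the median correction is +4.0 kcal/mol; +3.6 kcal/mol to +4.5 kcal/mol holds four in five; this step's own correction lies inside that range. With the class known, add 4.0 kcal/mol to a further step's electronic reaction energy to get the one with zero-point energy, with a margin of 0.5 kcal/mol, as far as that range reaches from the median; it is the correction's spread that the margin measures: how accurate the reaction energy is at this level is another matter. On this step the coarser rule gives -24.0 kcal/mol against -24.3 kcal/mol computed: 0.3 kcal/mol apart, inside the coarser rule's margin of 1.1 kcal/mol. By the class's median, -28.5 kcal/mol plus 4.0 kcal/mol, the estimate for this step is -24.5 kcal/mol: a gap of 0.2 kcal/mol to the computed -24.3 kcal/mol, inside the class's margin of 0.5 kcal/mol; the nearer estimate is the class's.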